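`CO[C:2](C)=[C:9]=O.FC[CH:3]=[O:1]`

A methoxy group and a methyl group sit on C2, next to the ketene carbon C9, and a fluoromethyl group sits on C3, the carbonyl carbon of the aldehyde: `CO[C:2](C)=[C:9]=O.FC[CH:3]=[O:1]>>CO[C@:2]1(C)[C:9](=O)[O:1][C@@H:3]1CF`. As drawn, from left to right, this step is a [2+2] cycloaddition of a ketene with a carbonyl compound to a beta-lactone.

What is each molecule? The molecule on the left, `CO[C:2](C)=[C:9]=O`, is a ketene: C2 and C9 are joined by a double bond, and C9 carries a second double bond to an oxygen atom that bears no label. C2 has no hydrogen; its two other bonds go to the oxygen of the methoxy group and to the methyl carbon. The molecule on the right, `[O:1]=[CH:3]CF`, is fluoroacetaldehyde: C3 has a double bond to O1, one hydrogen, and a bond to the fluoromethyl carbon.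

Which bonds change? Two bonds form between the molecules: C2-C3 joins the substituted ketene carbon to the aldehyde carbon, and C9-O1 joins the central ketene carbon to the aldehyde oxygen. C2-C9 drops to a single bond, and C3-O1 drops to a single bond. The double bond from C9 to its unlabelled oxygen stands on both sides of the arrow.

What is new in the product? `CO[C@:2]1(C)[C:9](=O)[O:1][C@@H:3]1CF` holds a four-membered ring of C2, C9, O1 and C3, a lactone ring in which C9 is the carbonyl carbon. C2 now bears the methoxy and methyl groups, and C3 bears a hydrogen and the fluoromethyl group. Both are stereocentres, each with its configuration given in the drawing.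

Gas phase, electronic energies, barriers from the separated molecules; the geometries come from B3LYP-D3(BJ)/def2-SVP. From B3LYP/def2-SVP to B3LYP-D3(BJ)/def2-SVP this step's barrier goes from 18.6 kcal/mol to 13.1 kcal/mol: by -5.5 kcal/mol. Eight of ten of the 357 steps of its class computed alike show a move between -7.6 kcal/mol and -4.4 kcal/mol, with a median of -5.8 kcal/mol: this step lies inside that span. What to allow for on a next step of this class computed alike: 1.8 kcal/mol around the barrier at B3LYP/def2-SVP with the class's median added, as in eight of ten or more of these steps. On this step itself 18.6 kcal/mol with the median added gives 12.8 kcal/mol, 0.3 kcal/mol from the 13.1 kcal/mol at B3LYP-D3(BJ)/def2-SVP: within that allowance.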